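Student: Which bonds change when this oxoketene meets propyne, and what margin belongs on the number for a further step like it?

Tutor: Begin with the groups on the reacting atoms in `CC[C:2](=[C:8]=[O:5])[C:6](C)=[O:1].C[C:4]#[CH:3]>>CC[c:2]1[c:8](=[O:5])[c:4](C)[cH:3][o:1][c:6]1C`: an ethyl group sits on C2, a methyl group on C6, a second methyl group on C4, and a hydrogen on C3. The step drawn here, read from left to right, is a [4+2] cycloaddition of an alpha-oxoketene with an alkyne to a 4H-pyran-4-one. On the left stands `CC[C:2](=[C:8]=[O:5])[C:6](C)=[O:1]`, in which the ketene carbon C8 is double-bonded to O5 and to C2, and C2 is also joined to C6, the carbon of an acetyl group whose oxygen is O1. Its partner is propyne, `C[C:4]#[CH:3]`, with C3 and C4 joined by a triple bond. On the right stands `CC[c:2]1[c:8](=[O:5])[c:4](C)[cH:3][o:1][c:6]1C`, a six-membered ring with one oxygen among its atoms and a ketone carbonyl group on the ring. Two bonds form, O1-C3 and C8-C4: the acetyl oxygen takes the hydrogen-bearing end of the alkyne, and the ketene carbon takes the methyl-bearing end. No pair of atoms loses its bond altogether. O1-C6 drops to a single bond, and so does C2-C8. C6-C2 rises to a double bond, and C3-C4 goes from triple to double.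

A reaction energy is the difference between the separate, relaxed molecules of the two sides; all energies are electronic energies in the gas phase; both levels are run on one set of geometries, from B3LYP-D3(BJ)/def2-SVP. At B3LYP-D3(BJ)/def2-SVP this step's reaction energy is -63.8 kcal/mol; at ωB97M-V/def2-TZVP it is -57.5 kcal/mol: a shift of +6.3 kcal/mol. In this class, with 277 steps counted, the median shift is +6.0 kcal/mol and eight of ten fall between +4.5 kcal/mol and +7.2 kcal/mol; this step, one of those counted, lies inside that span. With a further step of this class in hand, the reaction energy at ωB97M-V/def2-TZVP is estimated as the one at B3LYP-D3(BJ)/def2-SVP plus 6.0 kcal/mol, usually to within 1.5 kcal/mol, as far as that span reaches from the median; that margin is on the change of level alone. This step by the rule: -63.8 kcal/mol plus 6.0 kcal/mol comes to -57.8 kcal/mol, where ωB97M-V/def2-TZVP gives -57.5 kcal/mol; the two values lie 0.3 kcal/mol apart, inside the margin.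

How often such an estimate holds was counted on some computed cases of the class; for further cases it may hold less often.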